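The bonds to make in `C/[CH:4]=[CH:7]/COC/[CH:6]=[C:1](\C(F)(F)F)[CH:9]=[CH2:5]>>C[C@@H:4]1[CH2:5][CH:9]=[C:1](C(F)(F)F)[C@@H:6]2COC[C@H:7]21` are C5-C4 and C6-C7, and what has to be given up is the double-bond character of C5-C9, C1-C6 and C4-C7. Does anything leave? Nothing does: no bond breaks outright, and reactant and product are isomers.

Now read the chain with me. You start at the methyl group on C4. C4 is double-bonded to C7, and C7 is joined through a methylene, the ether oxygen and a second methylene to C6. C6 is double-bonded to C1, C1 carries the trifluoromethyl group and is joined to C9, and C9 is double-bonded to the terminal methylene C5. What do you have, then? One molecule holds both partners: the diene runs C6, C1, C9, C5, and the alkene is C4-C7, with the ether tether linking the two. This is an intramolecular Diels-Alder reaction.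

Where does each new bond land? C5, the terminal methylene, meets C4, the carbon with the methyl group, and C6 meets C7, the two carbons that carry the tether. Three double bonds go in and one comes out: C9-C1 rises to a double bond.

Which rings do you get? Walk around C4, C5, C9, C1, C6 and C7 and you have closed a six-membered ring. The tether closes a second ring of five atoms, with C6, a methylene, the oxygen, a methylene and C7, and the two rings share C6-C7. C4, C6 and C7 are stereocentres in the product as drawn. At the saddle point the ring of the reacting atoms is trans.

How high is the barrier to all this?

Each number in a solvent rests on single points at the gas-phase geometries, in electronic energy at B3LYP-D3(BJ)/def2-SVP, and is set against the gas phase; the barrier is counted from the minimum at the reactant end of the path; up to 0.5 kcal/mol counts as about the same. The calculation finds a barrier of 17.6 kcal/mol in the gas phase. Acetonitrile lowers the barrier by 0.5 kcal/mol in the conductor-like model and lowers it by 0.6 kcal/mol in SMD: the first counts as about the same as in the gas phase. Toluene lowers the barrier by 0.2 kcal/mol in the conductor-like model and lowers it by 0.1 kcal/mol in SMD: both count as about the same as in the gas phase. Between the two solvents in the conductor-like model the barrier differs by 0.3 kcal/mol, which counts as about the same. By charge is meant the IAO charge. The labelled atoms are, as drawn, the six carbons C1, C4, C5, C6, C7 and C9: at them C5-C4 and C6-C7 form, C9-C1 rises to a double bond, and C5-C9, C1-C6 and C4-C7 each drop to a single bond. The labelled atoms bear about as much charge, whatever its sign, at the transition state as at the reactant end of the path. In every 100 steps computed alike whose labelled atoms bear about as much charge, signs aside, at the transition state, acetonitrile in the conductor-like model lowers the barrier in 47, raises it in 18 and leaves it about the same in 35: this step belongs to the 35 with about the same barrier; in SMD acetonitrile lowers this step's barrier.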